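In `CC(C)=[C:4]=[O:7].C[C:1](F)=[C:6]=O>>CC(C)=[C:4]1[O:7][C:6](=O)[C@@:1]1(C)F`, which bonds between C1, C4, C6 and O7 have to be made, which have to change their order, and how high is the barrier of this step? The step drawn here, read from left to right, is a [2+2] cycloaddition of two ketenes to a 4-alkylidene beta-lactone (the diketene type).

Two bonds have to be made, C1-C4 and C6-O7, and none is broken. C1-C6 drops to a single bond, and C4-O7 drops to a single bond. One molecule is dimethylketene, `CC(C)=[C:4]=[O:7]`. Its C4 is the central carbon of the ketene unit, with a double bond to O7 and a double bond to the carbon that carries the two methyl groups. The other molecule is methylfluoroketene, `C[C:1](F)=[C:6]=O`. Its C1 is the terminal carbon of the ketene unit and carries a methyl group and a fluorine atom. Its C6 is the central carbon, with a double bond to C1 and a double bond to an oxygen atom that has no label.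

Each new bond joins an atom of one molecule to an atom of the other. C1-C4 links the terminal carbon of the fluorinated ketene to the central carbon of dimethylketene, and C6-O7 links the central carbon of the fluorinated ketene to the oxygen of dimethylketene. The carbon with the two methyl groups and the unlabelled oxygen take part in none of these changes. Each keeps its double bond, to C4 and to C6 respectively.

The product, `CC(C)=[C:4]1[O:7][C:6](=O)[C@@:1]1(C)F`, has one new ring, four-membered, made up of C1, C4, O7 and C6. O7 is now the ring oxygen between C4 and C6, and C6 is a carbonyl carbon. C4 carries the exocyclic double bond, and C1 is a quaternary carbon that bears the methyl group, the fluorine atom, C4 and C6, with one defined configuration as drawn.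

Geometries from B3LYP-D3(BJ)/def2-SVP; on them electronic energies in the gas phase, barriers from the separated molecules. From B3LYP-D3(BJ)/def2-SVP to ωB97M-V/def2-TZVP this step's barrier goes from 13.5 kcal/mol to 16.3 kcal/mol: by +2.8 kcal/mol. The 266 steps of its class computed alike show +2.4 kcal/mol in the median for that change, eight of ten between +0.7 kcal/mol and +3.4 kcal/mol: this step lies inside that span. In eight of ten or more of these steps the class's median, added to the barrier at B3LYP-D3(BJ)/def2-SVP, gave the barrier at ωB97M-V/def2-TZVP to within 1.7 kcal/mol: on a next step of the class computed alike allow for that much. This step's own sum, 15.9 kcal/mol, misses its barrier at ωB97M-V/def2-TZVP by 0.4 kcal/mol: within the allowance.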